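The reaction as drawn for the vinyl member is `C=C[C:9]#[N+:3][O-:1].CC[C:5](C(F)F)=[O:7]>>C=C[C:9]1=[N:3][O:1][C@:5](CC)(C(F)F)[O:7]1`; the hydrogen member swaps the first reactant for `[CH:9]#[N+:3][O-:1]` and keeps `CC[C:5](=[O:7])C(F)F` as it is. C9 carries the vinyl group in one member and a hydrogen in the other, while C5 carries an ethyl and a difluoromethyl group in both. Two bonds form, C9-O7 and O1-C5, and the ring drawn in the product holds five atoms: C9, N3, O1, C5 and O7. The varied group sits directly on C9, an atom that gains a bond. O1, the oxygen that takes up the other new bond, stands two bonds from C9, by way of N3.

The drawings leave the real questions open. Does the group on C9 touch the barrier at all, and by how much? Does anything change at the bond on its own atom, at the remote bond, or at both? Where does the step end in each member?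

The barrier has to be settled before anything else. What follows is electronic energy at ωB97M-V/def2-TZVP on geometries from B3LYP-D3(BJ)/def2-SVP in the gas phase, with each barrier counted from the separated molecules, wherever nothing else is named. For the swap at C9, going from the hydrogen member to the vinyl member lowers the barrier in electronic energy above the separated molecules at ωB97M-V/def2-TZVP//B3LYP-D3(BJ)/def2-SVP in the gas phase by 5.2 kcal/mol, from 13.5 kcal/mol to 8.3 kcal/mol.

A barrier is one number, and it leaves open what each transition state looks like. By bond order is meant the Wiberg bond order in the IAO basis, by charge the IAO charge, at B3LYP-D3(BJ)/def2-SVP. The bond to ask about now is C9-O7, on the atom that bears the group. In the calculation, the two members are about the same in the C9-O7 distance, the charge on O1 and the charge on C5, all at the transition state.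

Next comes the remote bond, where a distance is needed for each member: O1-C5 at the transition state of the hydrogen member, 2.14 Å, is longer than that bond at the transition state of the vinyl member, 2.09 Å.

And the atoms that C9-O7 joins? The charge on C9 at the transition state of the vinyl member, 0.19 e, is more positive than that at the transition state of the hydrogen member, 0.01 e, and the charge on O7 at the transition state of the hydrogen member, -0.41 e, is more positive than that at the transition state of the vinyl member, -0.44 e.

How evenly do the two new bonds come on inside each member? O1-C5 at the transition state of the hydrogen member, 2.14 Å, is longer than C9-O7, 1.95 Å; by progress, at the transition state of the hydrogen member, C9-O7 and O1-C5 are about equally far along. The vinyl member has its own pair of distances: C9-O7 at the transition state of the vinyl member, 1.98 Å, is shorter than O1-C5, 2.09 Å.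

Where on the path do these saddle points stand? The transition state is early in both members.

And where does the step end? The reaction energy in electronic energy between the separate, relaxed molecules of the two sides at ωB97M-V/def2-TZVP//B3LYP-D3(BJ)/def2-SVP in the gas phase for the hydrogen member, -40.4 kcal/mol, is higher than that for the vinyl member, -43.3 kcal/mol.

One more question remains: how do the two barriers stand at the level of the geometries themselves? The barrier in electronic energy above the separated molecules at B3LYP-D3(BJ)/def2-SVP in the gas phase for the hydrogen member, 11.3 kcal/mol, is higher than that for the vinyl member, 6.1 kcal/mol.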